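The step as drawn is `COC(=O)O[C:2](=[CH2:3])[CH2:9][O:7][C:6](C(F)(F)F)=[NH:8]>>COC(=O)O[C:2]([CH2:3][NH:8][C:6](C(F)(F)F)=[O:7])=[CH2:9]`. C6 carries the trifluoromethyl group and is double-bonded to N8, which bears one hydrogen. O7 links C6 to the methylene C9. C9 is bonded to C2, and C2 also holds the methoxycarbonyloxy group through an oxygen. C3 is a methylene end, double-bonded to C2.

As drawn, from left to right, this step is a [3,3]-sigmatropic rearrangement of an allylic imidate to an amide (the Overman type).

Which bonds have to change? Side by side, the two structures show the new bond N8-C3 and the loss of O7-C9. C6-O7 rises to a double bond, and so does C9-C2. N8-C6 drops to a single bond, and so does C2-C3.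

What shape does the saddle point take? The reacting atoms N8, C6, O7, C9, C2 and C3 form a ring of six atoms there, a chair. This saddle point and the minima on both sides were optimised at B3LYP-D3(BJ)/def2-SVP, and every other level in this account is a single point on those geometries.

How high is the barrier at the level of the geometry? For the energies, what follows is electronic energy at B3LYP-D3(BJ)/def2-SVP in the gas phase, with each barrier counted from the reactant at its lowest located minimum, wherever nothing else is named. For this step the calculation finds a barrier that comes to 36.1 kcal/mol above the reactant at its lowest located minimum, in electronic energy at B3LYP-D3(BJ)/def2-SVP in the gas phase.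

What do the other levels give? A second basis set, in a single point on these geometries, yields a barrier that comes to 32.9 kcal/mol above the reactant at its lowest located minimum, in electronic energy at B3LYP-D3(BJ)/def2-TZVP//B3LYP-D3(BJ)/def2-SVP in the gas phase. Two other functionals on the first basis set come next. One of them brings a barrier that comes to 39.3 kcal/mol above the reactant at its lowest located minimum, in electronic energy at PBE0-D3(BJ)/def2-SVP//B3LYP-D3(BJ)/def2-SVP in the gas phase. The other brings a barrier that comes to 42.3 kcal/mol above the reactant at its lowest located minimum, in electronic energy at ωB97X-D/def2-SVP//B3LYP-D3(BJ)/def2-SVP in the gas phase. The remaining level differs in functional and in basis set, and its single point brings a barrier that comes to 42.7 kcal/mol above the reactant at its lowest located minimum, in electronic energy at M06-2X/6-31G(d)//B3LYP-D3(BJ)/def2-SVP in the gas phase.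

What separates the two ends of the step? For the level of the geometry, the reactant and the product stand at a reaction energy of -21.3 kcal/mol between the reactant and the product, each at its lowest located minimum, in electronic energy at B3LYP-D3(BJ)/def2-SVP in the gas phase. The second basis set yields a reaction energy of -20.7 kcal/mol between the reactant and the product, each at its lowest located minimum, in electronic energy at B3LYP-D3(BJ)/def2-TZVP//B3LYP-D3(BJ)/def2-SVP in the gas phase. The next two levels bring a reaction energy of -22.6 kcal/mol between the reactant and the product, each at its lowest located minimum, in electronic energy at PBE0-D3(BJ)/def2-SVP//B3LYP-D3(BJ)/def2-SVP in the gas phase, and then a reaction energy of -22.9 kcal/mol between the reactant and the product, each at its lowest located minimum, in electronic energy at ωB97X-D/def2-SVP//B3LYP-D3(BJ)/def2-SVP in the gas phase. The remaining level brings a reaction energy of -18.5 kcal/mol between the reactant and the product, each at its lowest located minimum, in electronic energy at M06-2X/6-31G(d)//B3LYP-D3(BJ)/def2-SVP in the gas phase.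

How far does each barrier lie from the one at the level of the geometry? In the same order of levels, from B3LYP-D3(BJ)/def2-SVP to B3LYP-D3(BJ)/def2-TZVP//B3LYP-D3(BJ)/def2-SVP the barrier, counted from the reactant at its lowest located minimum, falls by 3.2 kcal/mol; both barriers are in electronic energy in the gas phase. Next in that order, from B3LYP-D3(BJ)/def2-SVP to PBE0-D3(BJ)/def2-SVP//B3LYP-D3(BJ)/def2-SVP the barrier, counted from the reactant at its lowest located minimum, rises by 3.2 kcal/mol; both barriers are in electronic energy in the gas phase. Then, from B3LYP-D3(BJ)/def2-SVP to ωB97X-D/def2-SVP//B3LYP-D3(BJ)/def2-SVP the barrier, counted from the reactant at its lowest located minimum, rises by 6.2 kcal/mol; both barriers are in electronic energy in the gas phase. Finally, from B3LYP-D3(BJ)/def2-SVP to M06-2X/6-31G(d)//B3LYP-D3(BJ)/def2-SVP the barrier, counted from the reactant at its lowest located minimum, rises by 6.6 kcal/mol; both barriers are in electronic energy in the gas phase.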